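`C[C:8](C)(/[CH:7]=[CH:9]/Cl)[O:3][C:4](C(F)(F)F)=[NH:6]`

Note to self, for the day I mix these numbers up again. Six atoms make the ring in which the bonds change: N6, C4, O3, C8, C7 and C9. The step as drawn: `C[C:8](C)(/[CH:7]=[CH:9]/Cl)[O:3][C:4](C(F)(F)F)=[NH:6]>>C[C:8](C)=[CH:7][C@@H:9](Cl)[NH:6][C:4](C(F)(F)F)=[O:3]`. Reading across, N6-C9 forms and O3-C8 breaks. C4-O3 rises to a double bond and C8-C7 rises to a double bond, while N6-C4 drops to a single bond and C7-C9 drops to a single bond. The two methyl groups stay on C8, the chlorine stays on C9 and the trifluoromethyl group stays on C4. As drawn, from left to right, this step is a [3,3]-sigmatropic rearrangement of an allylic imidate to an amide (the Overman type). The transition state has the six ring atoms in a chair.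

How high is that saddle point? What does the number become as the kind of energy changes? From where is it counted?

Here the level is ωB97M-V/def2-TZVP//B3LYP-D3(BJ)/def2-SVP in the gas phase, energies are told in electronic energy and a barrier is measured from the reactant at its lowest located minimum, save where something else is named. The calculation places the saddle point at a 32.3 kcal/mol barrier at ωB97M-V/def2-TZVP//B3LYP-D3(BJ)/def2-SVP in the gas phase, in electronic energy, above the reactant at its lowest located minimum. Next on the ladder comes a 30.9 kcal/mol barrier at ωB97M-V/def2-TZVP//B3LYP-D3(BJ)/def2-SVP in the gas phase, in electronic energy with zero-point energy, above the reactant at its lowest located minimum. The following rung is the heat taken up at constant pressure in passing from the reactant to the transition state. On that footing the saddle point carries a 30.8 kcal/mol barrier at ωB97M-V/def2-TZVP//B3LYP-D3(BJ)/def2-SVP in the gas phase, in enthalpy, above the reactant at its lowest located minimum. The free energy step of the ladder brings a 31.1 kcal/mol barrier at ωB97M-V/def2-TZVP//B3LYP-D3(BJ)/def2-SVP in the gas phase, in free energy (harmonic, 1 atm), above the reactant at its lowest located minimum. With the low modes treated after Grimme, the entry is a 31.0 kcal/mol barrier at ωB97M-V/def2-TZVP//B3LYP-D3(BJ)/def2-SVP in the gas phase, in free energy (low modes after Grimme, 1 atm), above the reactant at its lowest located minimum. For the standard state, the two entries to note are a 31.1 kcal/mol barrier at ωB97M-V/def2-TZVP//B3LYP-D3(BJ)/def2-SVP in the gas phase, in free energy (harmonic, 1 M), above the reactant at its lowest located minimum and a 31.0 kcal/mol barrier at ωB97M-V/def2-TZVP//B3LYP-D3(BJ)/def2-SVP in the gas phase, in free energy (low modes after Grimme, 1 M), above the reactant at its lowest located minimum.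

Now the starting point of the count. One molecule reacts here, so partners play no part. The minimum at the reactant end of the path is a starting point of its own, and from it the saddle point carries a 33.0 kcal/mol barrier at ωB97M-V/def2-TZVP//B3LYP-D3(BJ)/def2-SVP in the gas phase, in electronic energy, above the minimum at the reactant end of the path.

Where does the step lead? The step ends with a -14.9 kcal/mol reaction energy at ωB97M-V/def2-TZVP//B3LYP-D3(BJ)/def2-SVP in the gas phase, in electronic energy, between the minima at the two ends of the path. Beside it stands a -19.4 kcal/mol reaction energy at B3LYP-D3(BJ)/def2-SVP in the gas phase, in electronic energy, between the minima at the two ends of the path.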